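In `C/[CH:1]=[S+:8]/[O-:6].C[C:4]#[C:2]c1ccoc1>>C[C@@H:1]1[S:8][O:6][C:4](C)=[C:2]1c1ccoc1` the bonds to be made are C1-C2 and O6-C4. The step drawn here, read from left to right, is a 1,3-dipolar cycloaddition of a sulfine (a thiocarbonyl oxide) to an alkyne.

The sulfine `C/[CH:1]=[S+:8]/[O-:6]` is a small molecule with three reacting atoms in a row: C1, S8 and O6. C1 carries a methyl group and one hydrogen, and a double bond joins it to S8. S8 bears the formal plus charge. O6 is the end oxygen, bonded to S8 alone, and it bears the formal minus charge.

The partner `C[C:4]#[C:2]c1ccoc1` is an alkyne, with a triple bond between C2 and C4. C4 carries a methyl group. C2 carries a furan ring, attached through a ring carbon that is one atom removed from the ring oxygen. Neither alkyne carbon bears a hydrogen.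

The carbon end of the sulfine, C1, pairs with the furan-bearing C2. The oxygen end, O6, pairs with the methyl-bearing C4. Two bonds form and none breaks. C1-S8 drops to a single bond, and C2-C4 goes from a triple bond to a double bond. The furan ring keeps its drawn bonds.

The product `C[C:4]1=[C:2](c2ccoc2)[C@H:1](C)[S:8][O:6]1` has a new five-membered ring of C1, C2, C4, O6 and S8, with sulfur and oxygen as neighbours and the ring double bond between C2 and C4. C1 now bears its hydrogen, its methyl group, S8 and C2, and it is a stereocentre, drawn as one configuration. C4 now bears O6 beside its methyl group. The formal charges on S8 and O6 are gone.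

Gas phase, electronic energies, barriers from the separated molecules; the geometries come from B3LYP-D3(BJ)/def2-SVP. +9.9 kcal/mol: by so much this step's barrier moves from B3LYP-D3(BJ)/def2-SVP, 11.5 kcal/mol, to ωB97M-V/def2-TZVP, 21.4 kcal/mol. That move has a median of +10.6 kcal/mol in its class (511 steps computed alike) and runs from +9.5 kcal/mol to +11.7 kcal/mol in eight of ten: this step lies inside that span. In eight of ten or more of these steps the class's median, added to the barrier at B3LYP-D3(BJ)/def2-SVP, gave the barrier at ωB97M-V/def2-TZVP to within 1.1 kcal/mol: on a next step of the class computed alike allow for that much. On this step itself 11.5 kcal/mol with the median added gives 22.1 kcal/mol, 0.7 kcal/mol from the 21.4 kcal/mol at ωB97M-V/def2-TZVP: within that allowance.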